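`[CH2:5]=[N+:4]=[N-:2].C1C[CH:8]=[C:6](C2OCCO2)C1>>C1C[C@@H:8]2[N:2]=[N:4][CH2:5][C@:6]2(C2OCCO2)C1`

`[CH2:5]=[N+:4]=[N-:2].CC(C)(C)[C:6]1=[CH:8]CCC1>>CC(C)(C)[C@:6]12CCC[C@H:8]1[N:2]=[N:4][CH2:5]2`

Each of the two reactions drawn here, read from left to right, is a 1,3-dipolar cycloaddition of a diazo compound to an alkene.

The 1,3-dioxolan-2-yl member and the tert-butyl member differ at one position: the group on C6 of the alkene. In the 1,3-dioxolan-2-yl member this group is a saturated five-membered ring with two oxygen atoms, bound to C6 through the carbon that lies between those oxygens. In the tert-butyl member it is a carbon bearing three methyl groups. The diazo compound is diazomethane in both members, with a methylene end C5, a central nitrogen N4 and a terminal nitrogen N2. The alkene partner is a cyclopentene whose double bond joins C6, which carries the group, to C8, which carries one hydrogen. Two bonds form: C5-C6 and N2-C8. C5-N4 drops to a single bond, and C6-C8 drops to a single bond; no bond is drawn as breaking. The varied group stands directly on C6, an atom of a new bond, and next to C8, an atom of the other new bond. Each product is bicyclic: a five-membered ring of C5, C6, C8, N2 and N4, with a double bond between the two nitrogens, shares the C6-C8 bond with a cyclopentane ring. In each product C6 has four carbon neighbours.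

A gap is called only where it is larger than 1.0 kcal/mol; all barriers here are electronic energies in the gas phase; either member's barrier starts from the separated molecules; each structure is the one optimised at B3LYP-D3(BJ)/def2-SVP, whatever the level of its energy.

At B3LYP-D3(BJ)/def2-SVP the calculation gives 11.1 kcal/mol for the 1,3-dioxolan-2-yl member and 15.4 kcal/mol for the tert-butyl member: the two lie 4.3 kcal/mol apart, and the 1,3-dioxolan-2-yl member has the lower barrier.

At B3LYP-D3(BJ)/def2-TZVP, the 1,3-dioxolan-2-yl member has a barrier of 14.4 kcal/mol and the tert-butyl member one of 18.1 kcal/mol; between the two lies a gap of 3.7 kcal/mol, the 1,3-dioxolan-2-yl member being the lower.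

The barriers move by +3.3 kcal/mol for the 1,3-dioxolan-2-yl member and by +2.7 kcal/mol for the tert-butyl member between B3LYP-D3(BJ)/def2-SVP and B3LYP-D3(BJ)/def2-TZVP: the gap (the tert-butyl member's barrier less the 1,3-dioxolan-2-yl member's) goes from +4.3 kcal/mol to +3.7 kcal/mol and so moves by 0.6 kcal/mol.

Across 124 counted pairs of 143 reactions in this class, 2.4 kcal/mol is the median size of a barrier's move and 0.3 kcal/mol that of a gap's; eight of ten gaps move by 0.6 kcal/mol or less; where the gap is called at B3LYP-D3(BJ)/def2-SVP, in 103 pairs, the order holds at B3LYP-D3(BJ)/def2-TZVP in 100, turns in none and is too close to call in 3; this pair is among those counted.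

As for a further pair of this class, take the gap at B3LYP-D3(BJ)/def2-SVP as the estimate of the gap at B3LYP-D3(BJ)/def2-TZVP, usually to within 0.6 kcal/mol; a barrier by itself moves by 2.4 kcal/mol in the median, at least twice as far as a gap (0.3 kcal/mol); these numbers are on the change of level alone, not on how true either level is.

Worked on this pair: a move of 0.6 kcal/mol, within the allowance of 0.6 kcal/mol; the order of the two holds, with the 1,3-dioxolan-2-yl member the lower at B3LYP-D3(BJ)/def2-SVP as at B3LYP-D3(BJ)/def2-TZVP.

How often such an estimate holds was counted on some computed cases of the class; for further cases it may hold less often.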